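In `C[C:7](=O)[O:6]/[CH:2]=[CH:1]\[CH:8]=[N:5]\C(F)F>>C[C:7](=O)[N:5](C(F)F)/[CH:8]=[CH:1]\[CH:2]=[O:6]`, an acetyl group sits on O6 and a difluoromethyl group sits on N5. The step drawn here, read from left to right, is a 1,5-shift of an acyl group from oxygen to nitrogen. The reactant is an enol acetate that also carries an imine: O6 is attached to C2, C2 is double-bonded to C1, C1 is joined by a single bond to C8, and C8 is double-bonded to N5. Each of C2, C1 and C8 bears one hydrogen. The acetyl carbon C7 is the atom that passes from one partner to the other: the O6-C7 bond breaks and the N5-C7 bond forms. Along the chain between O6 and N5, C2-O6 rises to a double bond, C8-C1 rises to a double bond, C1-C2 drops to a single bond and N5-C8 drops to a single bond. The product is an aldehyde at C2, with O6 as its carbonyl oxygen. Its N5 has three carbon partners: C7 of the acetyl group, the difluoromethyl carbon and C8, and C8 is double-bonded to C1. One level serves throughout, B3LYP-D3(BJ)/def2-SVP, and the energies are electronic; every structure stays as optimised in the gas phase; a solvent model changes the energy alone; every barrier is taken from the reactant at its lowest located minimum. The barrier of this step is 14.4 kcal/mol in the gas phase, 14.7 kcal/mol in a conductor-like polarizable continuum model of acetonitrile, and the shift is +0.3 kcal/mol. With 155 steps of this class counted, the shift of the barrier has -1.8 kcal/mol as its median and -2.9 kcal/mol to -0.5 kcal/mol as the span of eight in ten; this step is one of the counted; it lies above that span. Where a further step of this class comes in, its barrier in the gas phase less 1.8 kcal/mol stands for the one in the conductor-like model of acetonitrile, plus or minus 1.3 kcal/mol (so far does the span reach from its median); the margin is as wide as the shift scatters in the class and says nothing of a model's accuracy; the margin of this class is larger than half of its median shift (1.3 kcal/mol against 1.8 kcal/mol): in eight of ten counted steps the barrier shifts the same way, by -2.9 kcal/mol at one end and -0.5 kcal/mol at the other. Worked through for this step, 14.4 kcal/mol less 1.8 kcal/mol equals 12.6 kcal/mol; computed in the conductor-like model of acetonitrile, the barrier is 14.7 kcal/mol, so that 2.1 kcal/mol lies between the two, outside the margin; the barrier in the gas phase, left as it is, lies 0.3 kcal/mol from the value computed in the conductor-like model of acetonitrile: nearer than the rule's estimate.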